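`CC1(C)C[C@@H:2]2[CH:6]=[N:9][C@H:8]1[N:4]=[N:1]2>>CC1(C)C[CH:2]=[CH:6][N:9]=[CH:8]1.[N:1]#[N:4]`

`C[C@]1(C(F)(F)F)C[C@H:2]2[CH:6]=[N:9][C@@H:8]1[N:4]=[N:1]2>>C[C@]1(C(F)(F)F)C[CH:2]=[CH:6][N:9]=[CH:8]1.[N:1]#[N:4]`

One class holds both reactions shown: taken from left to right as drawn, either one is a retro-Diels-Alder loss of dinitrogen from the bridged adduct of an azine and an alkene or allene.

The single change: the ring carbon that carries two methyl groups in the methyl member carries one methyl group and one trifluoromethyl group in the trifluoromethyl member. Call it the substituted carbon. Left-hand side, each member: one bridged molecule with C2 and C8 as bridgeheads. Three bridges join them: C6 and N9, double-bonded to each other; N1 and N4, double-bonded to each other; and a ring methylene plus the substituted carbon, with the methylene on C2 and the substituted carbon on C8. Right-hand side, each member: two molecules, dinitrogen and a six-membered ring holding one nitrogen. In both members C2-N1 breaks and N4-C8 breaks. C2-C6 rises to a double bond, C8-N9 rises to a double bond, N9-C6 drops to a single bond and N1-N4 rises to a triple bond, which makes the dinitrogen. Where the changed group stands: on the substituted carbon, on both sides. That carbon is next to C8, and the ring methylene lies between it and C2. So the group is on no atom whose bonds change, but it is on a neighbour of one.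

The four numbers rest on the structures optimised at B3LYP-D3(BJ)/def2-SVP; right-hand side less left-hand side, taken between the separate, relaxed molecules of the two sides: that is either member's reaction energy; only the level changes; the reaction energies stay electronic and in the gas phase; which member has the lower, that is the more negative, reaction energy is said only for differences above 1.0 kcal/mol.

The methyl member's reaction energy at B3LYP/def2-SVP amounts to -35.6 kcal/mol, the trifluoromethyl member's to -37.9 kcal/mol; the two differ by 2.3 kcal/mol, with the trifluoromethyl member the lower.

At B3LYP-D3(BJ)/def2-SVP the reaction energy of the methyl member is -30.3 kcal/mol and that of the trifluoromethyl member -32.5 kcal/mol; the trifluoromethyl member's reaction energy is the lower of the two, by 2.2 kcal/mol.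

Run the trifluoromethyl member's reaction forwards and the methyl member's backwards, on paper: the energy of that exchange is the trifluoromethyl member's reaction energy less the methyl member's.

As the level changes, the methyl member's reaction energy shifts by +5.3 kcal/mol, the trifluoromethyl member's by +5.4 kcal/mol; the difference between the two changes by 0.1 kcal/mol, from -2.3 kcal/mol to -2.2 kcal/mol.

From 385 reactions of this class 416 pairs were formed and counted: one reaction energy shifts by 5.3 kcal/mol and a pair's difference by 0.3 kcal/mol (median sizes); in eight pairs out of ten the difference changes by 0.6 kcal/mol at most; 199 pairs can be ranked at B3LYP/def2-SVP, and at B3LYP-D3(BJ)/def2-SVP the ranking is unchanged in 170, reversed in none and lost, as too close, in 29; the pairs counted for the class include this pair.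

For one more pair from the class, the difference at B3LYP/def2-SVP serves as the estimate at B3LYP-D3(BJ)/def2-SVP, to within 0.6 kcal/mol eight times out of ten; of the 199 ranked pairs the ranking survives in 170; one reaction energy alone shifts by 5.3 kcal/mol in the median, at least double the 0.3 kcal/mol of a difference; what is measured is the change of level, not the error of either level.

The rule, applied to this pair, misses by 0.1 kcal/mol, within the 0.6 kcal/mol allowed; the ranking is the same both times: the trifluoromethyl member lies lower at B3LYP/def2-SVP and at B3LYP-D3(BJ)/def2-SVP.

How often such an estimate holds was counted on some computed cases of the class; for further cases it may hold less often.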